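`N#C[C:7]#[N+:2][O-:1].CO[C:5]1=[CH:3]CCCC1=O`

Student: When these two molecules join into the bicyclic product, what happens to the bonds along the way, and where does the top of the hill lie?

Tutor: Begin with the bonds that have to be made. Two new bonds form, C7-C3 and O1-C5, and as drawn none breaks. The partners are `N#C[C:7]#[N+:2][O-:1]` and `CO[C:5]1=[CH:3]CCCC1=O`. In the open-chain partner, C7 carries a cyano group and is triply bonded to N2, which bears a formal positive charge and holds O1, which bears the negative one. In the cyclic partner, C3 and C5 are the two ends of a double bond inside a six-membered ring. C5 carries the methoxy group and stands next to the ring's carbonyl carbon, while C3 carries a hydrogen. The product is `CO[C@:5]12C(=O)CCC[C@H:3]1[C:7](C#N)=[N:2][O:1]2`. There C7 is bonded to C3 and O1 to C5. The triple bond C7-N2 drops to a double bond, and C3-C5 drops to a single bond. The atoms O1, N2, C7, C3 and C5 make up a new five-membered ring, fused to the six-membered one along the bond between C3 and C5.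

That leaves three questions which the drawings cannot settle. How high is the barrier? Where on the path does the transition state lie? And do the two new bonds close in company, or one after the other?

Two conventions come before any number. For everything below, the level is B3LYP-D3(BJ)/def2-SVP in the gas phase and the energies are given in electronic energy, unless something else is named; a barrier is counted from the complex of the two partners. Also, by bond order is meant the Wiberg bond order in the IAO basis.

Now walk the path from the reactant end and keep your eye on the two gaps that must close, the carbon-carbon one and the oxygen-carbon one. At the start of the walk, 1% into the stretch of the path in which the bonds change, the electronic energy at B3LYP-D3(BJ)/def2-SVP in the gas phase stands at 6.3 kcal/mol above the complex of the two partners; C7-C3 is 2.52 Å long (bond order 0.07), O1-C5 is 2.80 Å long (0.03).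

The next thing to ask about is the summit itself. As for its place, the transition state comes at 16% of the stretch of the path in which the bonds change. Its height comes out as an 8.7 kcal/mol barrier in electronic energy above the complex of the two partners at B3LYP-D3(BJ)/def2-SVP in the gas phase. On the same geometries, the second method yields an 11.8 kcal/mol barrier in electronic energy above the complex of the two partners at ωB97M-V/def2-TZVP//B3LYP-D3(BJ)/def2-SVP in the gas phase.

Beyond the summit, look again at the same two distances and at their bond orders, this time on the product side of the path. Note also on which side of the starting complex the energy now stands. In the calculation, 76% into the stretch of the path in which the bonds change, the electronic energy at B3LYP-D3(BJ)/def2-SVP in the gas phase stands at 21.2 kcal/mol below the complex of the two partners; C7-C3 is 1.55 Å long (bond order 0.92), O1-C5 is 1.99 Å long (0.48).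

Set the two entries for each bond side by side and read for yourself what each has done between the two stations.

One question is still open, that of the sequence. The whole path has been followed bond by bond. Its verdict is that along the path C7-C3 changes before O1-C5.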